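Right, let us begin with `[CH:9]#[N+:2][NH-:6].CC/[CH:5]=[CH:7]\C>>CC[C@H:5]1[NH:6][N:2]=[CH:9][C@H:7]1C`: which bonds have to be made here, and which broken? Two bonds have to form, C9-C7 and N6-C5. No bond breaks outright. Instead, C9-N2 drops to a double bond and C7-C5 drops to a single bond.

Now look at the partners one at a time. What do you see on the left of the plus sign? You see a chain of three heavy atoms. C9 carries one hydrogen and is triply bonded to N2. N2 is singly bonded to N6, which also carries one hydrogen. N2 bears the formal plus charge and N6 the formal minus charge, so the chain is neutral overall. Its two ends are C9 and N6, and these are exactly the two atoms that receive new bonds.

And the other partner? It is a pentene with a cis double bond between C5 and C7. C5 bears the ethyl group and C7 bears the methyl group.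

Which end of the chain goes to which carbon? You read that off the product. C9 is bonded to C7, the carbon with the methyl group, and N6 is bonded to C5, the carbon with the ethyl group. Now walk round the product ring: C5, N6, N2, C9, C7 and back to C5. That makes five ring atoms, and the formal charges are gone. N2 is double-bonded to C9, and N6 still carries its hydrogen. As drawn, N2-N6 is a single bond on both sides of the arrow. C5 and C7 are stereocentres in the product.

What happens in between? In the calculation both new bonds form in the same step, through one saddle point, and there the reacting atoms form a ring of five atoms. How high is that saddle point?

No structure was relaxed in a solvent: each number there rests on single points at the gas-phase geometries and is set against the gas phase; energies are electronic, at B3LYP-D3(BJ)/def2-SVP, the barrier counted from the complex of the two partners; 0.5 kcal/mol or less counts as about the same. For this step the calculation gives a barrier of 11.2 kcal/mol in the gas phase. In the conductor-like model acetonitrile raises the barrier by 1.3 kcal/mol and toluene raises it by 0.7 kcal/mol. In SMD acetonitrile raises the barrier by 0.8 kcal/mol and toluene raises it by 0.4 kcal/mol: the second counts as about the same as in the gas phase. The conductor-like model and SMD lie within 0.5 kcal/mol of each other in the barrier, for each solvent. By charge is meant the IAO charge. The labelled atoms are C9, N2 and N6 of the three-atom chain and C5 and C7 of the carbon-carbon double bond; at them C9-C7 and N6-C5 form, C9-N2 drops to a double bond and C7-C5 drops to a single bond. The labelled atoms bear 0.22 e less charge, whatever its sign, at the transition state than at the reactant end of the path. Take 100 steps computed alike whose labelled atoms bear over 0.10 e less charge, signs aside, at the transition state: acetonitrile in the conductor-like model lowers the barrier in 31 of them, leaves it about the same in 36 and raises it in 33; this step is among the 33 with the higher barrier; in SMD acetonitrile raises this step's barrier.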